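The structures come first: `C1COC([C:5](/[CH:4]=[CH:9]/COC[CH:7]=[CH2:6])=[CH2:8])O1>>C1COC([C:5]2=[CH:4][C@H:9]3COC[C@@H:7]3[CH2:6][CH2:8]2)O1`. On C5 sits a five-membered ring with two oxygen atoms, attached through the carbon between those oxygens, and C5 also carries the methylene end C8. C4 bears a hydrogen and links C5 to C9. C9 bears a hydrogen and a methylene group. That methylene group is bonded to an ether oxygen, which is bonded to a second methylene group attached to C7. C7 in turn is double-bonded to the methylene end C6.

Two bonds form, C9-C7 and C8-C6. C4-C5 rises to a double bond, while C9-C4, C5-C8 and C7-C6 each drop to a single bond. The product holds a new six-membered carbocycle, fused along C9-C7 to a five-membered ring that contains the ether oxygen, and the ring with two oxygen atoms remains on C5. The step drawn here, read from left to right, is an intramolecular Diels-Alder reaction.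

The saddle point has the trans shape. In the calculation, it and the minima on both sides were optimised at B3LYP-D3(BJ)/def2-SVP, and every other level named below is a single point on those geometries. Three things are open. How high does the saddle point stand above the reactant? How much energy separates the two sides? And by how many kilocalories does each answer differ from one level to the next?

What follows is electronic energy at B3LYP-D3(BJ)/def2-SVP in the gas phase wherever nothing else is named, with each barrier counted from the reactant at its lowest located minimum. On that footing the step has a barrier of 22.2 kcal/mol in electronic energy above the reactant at its lowest located minimum at B3LYP-D3(BJ)/def2-SVP in the gas phase. With it goes a reaction energy in electronic energy between the separate, relaxed molecules of the two sides at B3LYP-D3(BJ)/def2-SVP in the gas phase that comes to -35.5 kcal/mol.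

The single points come next, one level at a time, beginning with the one that carries the family name of the geometry's level. That single point assigns the step a barrier of 27.1 kcal/mol in electronic energy above the reactant at its lowest located minimum at B3LYP/6-31G(d)//B3LYP-D3(BJ)/def2-SVP in the gas phase. Beside it stands a reaction energy in electronic energy between the separate, relaxed molecules of the two sides at B3LYP/6-31G(d)//B3LYP-D3(BJ)/def2-SVP in the gas phase that comes to -32.6 kcal/mol. Going from B3LYP-D3(BJ)/def2-SVP to B3LYP/6-31G(d)//B3LYP-D3(BJ)/def2-SVP, in electronic energy in the gas phase, raises the barrier, counted from the reactant at its lowest located minimum, by 4.8 kcal/mol.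

The next level shares its basis set with the geometry's level. Here the calculation finds a barrier of 19.8 kcal/mol in electronic energy above the reactant at its lowest located minimum at PBE0-D3(BJ)/def2-SVP//B3LYP-D3(BJ)/def2-SVP in the gas phase. With it goes a reaction energy in electronic energy between the separate, relaxed molecules of the two sides at PBE0-D3(BJ)/def2-SVP//B3LYP-D3(BJ)/def2-SVP in the gas phase that comes to -46.2 kcal/mol. Going from B3LYP-D3(BJ)/def2-SVP to PBE0-D3(BJ)/def2-SVP//B3LYP-D3(BJ)/def2-SVP, in electronic energy in the gas phase, lowers the barrier, counted from the reactant at its lowest located minimum, by 2.4 kcal/mol.

Two further levels share one basis set between them. The first of the pair assigns the step a barrier of 25.6 kcal/mol in electronic energy above the reactant at its lowest located minimum at M06-2X/6-311+G(d,p)//B3LYP-D3(BJ)/def2-SVP in the gas phase. Beside it stands a reaction energy in electronic energy between the separate, relaxed molecules of the two sides at M06-2X/6-311+G(d,p)//B3LYP-D3(BJ)/def2-SVP in the gas phase that comes to -36.5 kcal/mol. Going from B3LYP-D3(BJ)/def2-SVP to M06-2X/6-311+G(d,p)//B3LYP-D3(BJ)/def2-SVP, in electronic energy in the gas phase, raises the barrier, counted from the reactant at its lowest located minimum, by 3.3 kcal/mol. The second of the pair yields a barrier of 26.6 kcal/mol in electronic energy above the reactant at its lowest located minimum at ωB97X-D/6-311+G(d,p)//B3LYP-D3(BJ)/def2-SVP in the gas phase. With it goes a reaction energy in electronic energy between the separate, relaxed molecules of the two sides at ωB97X-D/6-311+G(d,p)//B3LYP-D3(BJ)/def2-SVP in the gas phase that comes to -39.7 kcal/mol. Going from B3LYP-D3(BJ)/def2-SVP to ωB97X-D/6-311+G(d,p)//B3LYP-D3(BJ)/def2-SVP, in electronic energy in the gas phase, raises the barrier, counted from the reactant at its lowest located minimum, by 4.4 kcal/mol.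

The remaining level stands on a basis set of its own. For this saddle point the calculation has a barrier of 26.4 kcal/mol in electronic energy above the reactant at its lowest located minimum at ωB97M-V/def2-TZVP//B3LYP-D3(BJ)/def2-SVP in the gas phase. The two sides come with a reaction energy in electronic energy between the separate, relaxed molecules of the two sides at ωB97M-V/def2-TZVP//B3LYP-D3(BJ)/def2-SVP in the gas phase that comes to -38.9 kcal/mol. Going from B3LYP-D3(BJ)/def2-SVP to ωB97M-V/def2-TZVP//B3LYP-D3(BJ)/def2-SVP, in electronic energy in the gas phase, raises the barrier, counted from the reactant at its lowest located minimum, by 4.2 kcal/mol.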